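What is the barrier of the step below, and how many numbers can one saddle point carry under that name?

In `COC(=O)[C:5]1=[CH:1][CH:7]=[CH:3]C1` the ester group sits on C5, which is one end of the conjugated pair of double bonds in a five-membered ring. The other end, C3, carries a hydrogen, and the ring's methylene group stands between C3 and C5. In `FC(F)C[CH:6]=[O:4]` the carbonyl carbon C6 carries a hydrogen and a chain that ends in two fluorine atoms, and O4 is the carbonyl oxygen. The step as drawn is `COC(=O)[C:5]1=[CH:1][CH:7]=[CH:3]C1.FC(F)C[CH:6]=[O:4]>>COC(=O)[C@:5]12C[C@H:3]([CH:7]=[CH:1]1)[C@H:6](CC(F)F)[O:4]2`.

As drawn, from left to right, this step is a hetero-Diels-Alder reaction of a diene with a heterodienophile.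

Two bonds form: C3-C6 and C5-O4. C6-O4 drops to a single bond, and so do C1-C5 and C3-C7. C7-C1 rises to a double bond. In the product, C3 and C5 are the bridgeheads of a bicycle, linked by the methylene group, by C1 and C7, and by O4 and C6. At the transition state the reacting atoms form a ring of six atoms, and its shape is endo, with the ester's carbonyl group s-trans to the C1-C5 double bond.

How high does this saddle point stand? What happens to that height on a change of level, with the structures left as they are? And what does a surrounding medium do to it?

For the height, energies are given in electronic energy at ωB97M-V/def2-TZVP//B3LYP-D3(BJ)/def2-SVP in the gas phase and a barrier is counted from the separated molecules, unless something else is named. The calculation places the saddle point at a barrier of 22.1 kcal/mol in electronic energy above the separated molecules at ωB97M-V/def2-TZVP//B3LYP-D3(BJ)/def2-SVP in the gas phase.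

Now the level of theory: with the saddle point and the minima on both sides kept as optimised at B3LYP-D3(BJ)/def2-SVP, the barrier in electronic energy above the separated molecules in the gas phase comes to 17.8 kcal/mol at B3LYP-D3(BJ)/def2-SVP, 23.2 kcal/mol at B3LYP-D3(BJ)/def2-TZVP, 23.9 kcal/mol at M06-2X/def2-TZVP and 22.1 kcal/mol at ωB97M-V/def2-TZVP. Each shift is counted from the level at which the structures were optimised. Going from B3LYP-D3(BJ)/def2-SVP to B3LYP-D3(BJ)/def2-TZVP//B3LYP-D3(BJ)/def2-SVP, in electronic energy in the gas phase, raises the barrier, counted from the separated molecules, by 5.4 kcal/mol. Going from B3LYP-D3(BJ)/def2-SVP to M06-2X/def2-TZVP//B3LYP-D3(BJ)/def2-SVP, in electronic energy in the gas phase, raises the barrier, counted from the separated molecules, by 6.1 kcal/mol.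

Last comes the surrounding medium. Going from the gas phase to a conductor-like polarizable continuum model of acetonitrile at B3LYP-D3(BJ)/def2-SVP, in electronic energy, raises the barrier, counted from the separated molecules, by 2.2 kcal/mol. Going from the gas phase to the SMD (solvation model based on density) continuum model of acetonitrile at B3LYP-D3(BJ)/def2-SVP, in electronic energy, raises the barrier, counted from the separated molecules, by 2.6 kcal/mol. Going from the gas phase to a conductor-like polarizable continuum model of toluene at B3LYP-D3(BJ)/def2-SVP, in electronic energy, raises the barrier, counted from the separated molecules, by 1.3 kcal/mol. Going from the gas phase to the SMD (solvation model based on density) continuum model of toluene at B3LYP-D3(BJ)/def2-SVP, in electronic energy, raises the barrier, counted from the separated molecules, by 2.0 kcal/mol.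

Where does the step lead? Its end is the bicycle `COC(=O)[C@@]12C=C[C@@H](C1)[C@H](CC(F)F)O2`. The path has a reaction energy that comes to 3.8 kcal/mol in electronic energy between the minima at the two ends of the path at B3LYP-D3(BJ)/def2-SVP in the gas phase. The path also has a reaction energy that comes to -1.9 kcal/mol in electronic energy between the minima at the two ends of the path at ωB97M-V/def2-TZVP//B3LYP-D3(BJ)/def2-SVP in the gas phase.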